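`Fc1ccc(-[c:9]2ccc[c:10]([O:2][CH2:6][CH:8]=[CH2:1])[cH:3]2)cc1`

I start with the bonds. C3-C1 has to form and O2-C6 has to break. That makes one bond new and one lost. The rest I read from the two drawn structures. The reactant `[CH2:1]=[CH:8][CH2:6][O:2][c:10]1ccc[c:9](-c2ccc(F)cc2)[cH:3]1` carries an allyl chain on O2, with C6 attached to the oxygen and C1 at the chain's terminal end. C10 holds O2, C3 sits beside it in the ring, and C9, beside C3, holds the fluorophenyl group. The product `[CH2:6]=[CH:8][CH2:1][C@H:3]1[C:10](=[O:2])C=CC=[C:9]1c1ccc(F)cc1` has the chain on C3, attached through C1. C10-O2 rises to a double bond. C6-C8 rises to a double bond. C8-C1 drops to a single bond. C3-C10 drops to a single bond, and so does C9-C3.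

Now the saddle point. The transition state is a boat: six of the seven labelled atoms form a ring there, and a bond that changes lies outside it. That bond is C9-C3.

The saddle point and the minima on both sides were optimised at B3LYP-D3(BJ)/def2-SVP. Every other level is a single point on those geometries. So I have three questions. How high is the barrier at the geometry's own level? What do the other levels give? How far does each differ from the geometry's own level?

What follows is electronic energy at B3LYP-D3(BJ)/def2-SVP in the gas phase wherever nothing else is named, with each barrier counted from the reactant at its lowest located minimum. I begin with a 37.4 kcal/mol barrier in electronic energy above the reactant at its lowest located minimum at B3LYP-D3(BJ)/def2-SVP in the gas phase. I change the basis set, and on those geometries the calculation gives a 35.9 kcal/mol barrier in electronic energy above the reactant at its lowest located minimum at B3LYP-D3(BJ)/6-31G(d)//B3LYP-D3(BJ)/def2-SVP in the gas phase. I then take the other functional with its own basis set, and on the same geometries I arrive at a 39.7 kcal/mol barrier in electronic energy above the reactant at its lowest located minimum at PBE0-D3(BJ)/def2-TZVP//B3LYP-D3(BJ)/def2-SVP in the gas phase.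

What separates the two sides of the step? I begin again at the geometry's own level, with a reaction energy of 8.9 kcal/mol in electronic energy between the separate, relaxed molecules of the two sides at B3LYP-D3(BJ)/def2-SVP in the gas phase. Next comes a reaction energy of 7.8 kcal/mol in electronic energy between the separate, relaxed molecules of the two sides at B3LYP-D3(BJ)/6-31G(d)//B3LYP-D3(BJ)/def2-SVP in the gas phase. Then comes a reaction energy of 8.6 kcal/mol in electronic energy between the separate, relaxed molecules of the two sides at PBE0-D3(BJ)/def2-TZVP//B3LYP-D3(BJ)/def2-SVP in the gas phase.

I return to the barrier and take the levels in the same order. Going from B3LYP-D3(BJ)/def2-SVP to B3LYP-D3(BJ)/6-31G(d)//B3LYP-D3(BJ)/def2-SVP, in electronic energy in the gas phase, lowers the barrier, counted from the reactant at its lowest located minimum, by 1.5 kcal/mol. For the remaining level, going from B3LYP-D3(BJ)/def2-SVP to PBE0-D3(BJ)/def2-TZVP//B3LYP-D3(BJ)/def2-SVP, in electronic energy in the gas phase, raises the barrier, counted from the reactant at its lowest located minimum, by 2.3 kcal/mol.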